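What does this molecule lose in this step, and which atoms are joined once it has gone?

Look at the groups on the reacting atoms in the drawing: `C[N:4](O)[C:1](=[O:2])[CH:5](O)CO>>[O+:2]#[C-:1].C[N:4](O)[CH:5](O)CO`. In this step, as in every member of its class, a carbon-nitrogen bond forms, a carbon-carbon bond breaks, a carbon-nitrogen bond breaks and a carbon-oxygen double bond becomes a triple bond; the members are steps that start from one molecule, all from a public data set and recomputed here. For the class it counts which bonds change and which of them share an atom, nothing else in the molecule; no member has more than 10 non-hydrogen atoms.

In the reactant, `C[N:4](O)[C:1](=[O:2])[CH:5](O)CO`, C1 is a carbonyl carbon, double-bonded to O2 and single-bonded to two neighbours, N4 and C5. N4 is an amide nitrogen that bears, besides C1, a methyl group and a hydroxyl group. C5 carries a hydroxyl group, one hydrogen and a hydroxymethyl group. C5-C1 breaks and N4-C1 breaks, which strips C1 of both its neighbours, and C1-O2 becomes a triple bond. At the saddle point C1, N4 and C5 form a three-membered ring, with O2 outside it. The new bond is C5-N4, and it links the nitrogen with its methyl and hydroxyl groups directly to the carbon with its hydroxyl and hydroxymethyl groups, in `CN(O)C(O)CO`. C1 and O2 leave as carbon monoxide, `[C-:1]#[O+:2]`, with a formal negative charge on C1 and a formal positive charge on O2.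

Both barriers count from the minimum at the reactant end of the path, at B3LYP-D3(BJ)/def2-SVP in the gas phase, with geometries and harmonic frequencies of that level; in this class one molecule passes through the saddle point. Vibrations keep half a quantum each even at absolute zero: the zero-point energy; its change on the way to the saddle point goes into the barrier. With zero-point energy the barrier of this step reads 78.8 kcal/mol, in electronic energy 81.4 kcal/mol: they differ by the correction, -2.6 kcal/mol. Among 61 steps of this class the correction runs from -3.6 kcal/mol to -2.3 kcal/mol in four cases of five, with -3.0 kcal/mol as its median; the step told here lies inside that range. With 3.0 kcal/mol taken off, the electronic barrier met the barrier with zero-point energy within 0.7 kcal/mol in at least four of five counted steps; the same serves for a further step of the class. Applied here the rule yields 78.4 kcal/mol, the calculation 78.8 kcal/mol; that leaves 0.4 kcal/mol, which is inside the margin.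

How often such an estimate holds was counted on some computed cases of the class; for further cases it may hold less often.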